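What could the forecaster see, and what was hidden? It saw the two drawn molecules, the list of bonds that change, and the method to be used; it saw no energy, no length, no bond order. The first thing to settle is who is who: partner A is `C[CH:8]=[N+:5]=[N-:2]`, which bears N2, N5 and C8, and partner B is `[CH2:4]=[C:9](C)C`, which bears C4 and C9. As drawn, the reaction is `C[CH:8]=[N+:5]=[N-:2].C[C:9](C)=[CH2:4]>>C[C@@H:8]1[N:5]=[N:2][CH2:4][C:9]1(C)C`. Two bonds form, C8-C9 and N2-C4, and the product `C[C@@H:8]1[N:5]=[N:2][CH2:4][C:9]1(C)C` is a ring of five atoms with a nitrogen-nitrogen double bond. C9 carries two methyl groups, C4 is a bare methylene end, and C8 carries one methyl group.

From these structures the forecaster reasoned that the methyl-bearing C8 would have to approach the doubly substituted C9. It expected this approach to be the less comfortable sense of addition. The carbon-carbon contact should therefore stay long at the saddle point, and the nitrogen-carbon contact to the open methylene end should be the shorter of the two. The forecaster argued that the methyl groups on the alkene would make it a poor partner for the dipole carbon. On the barrier, the forecaster reasoned that additions of this kind to plain alkenes would already cost something, and that both handicaps should add to the cost. The forecaster judged that both new bonds would still be long while the geometry would already look like a ring, so it guessed a central transition state.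

What has to be known before any of this can be weighed? To begin with, whether the saddle point is a proper one and what it looks like. The optimised structure has a single imaginary frequency of 459i cm-1, and the reacting atoms form a ring of five atoms there. How long is the carbon-carbon contact? The geometry shows C8-C9 at 2.29 Å at the transition state. The forecast of 2.38 Å for C8-C9 was 0.09 Å too long, which counts as a hit. For scale, the finished ring has C8-C9 at 1.55 Å at the product end of the path. And the other contact? Here the saddle point has N2-C4 at 2.24 Å at the transition state. Concerning that distance, the forecast of 2.12 Å for N2-C4 was 0.12 Å too short, which counts as a hit.

Lengths alone do not say how much bonding there is. For that a convention is needed: the bond orders are of Wiberg's kind, in the IAO basis and the charges are IAO charges, at B3LYP-D3(BJ)/def2-SVP. In these terms the bond order of C8-C9 at the transition state, 0.33, and that of N2-C4, 0.33, are about the same. Set against the product, C8-C9 has covered 35% of the way to its product bond order at the transition state, and N2-C4 has covered 33% of the way to its product bond order. The double bond of partner B is found with a bond order of 1.55 for C9-C4. How much charge passes between the molecules? By the computed charges, partner A has given up 0.06 e of charge at the transition state. The averaged progress comes next: on average the two forming bonds stand at 34% of their change in bond order at the transition state. On where the saddle point lies along the way, the blind forecast that the transition state would be central does not hold: this is an early transition state.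

What remains is the height of the climb, and an energy means nothing until its convention is fixed: the level is ωB97M-V/def2-TZVP//B3LYP-D3(BJ)/def2-SVP in the gas phase and the energies are given in free energy (harmonic, 1 M), unless something else is named; a barrier is counted from the complex of the two partners. Across the whole step the calculation finds a -25.9 kcal/mol reaction energy in free energy (harmonic, 1 M) between the minima at the two ends of the path at ωB97M-V/def2-TZVP//B3LYP-D3(BJ)/def2-SVP in the gas phase. The climb itself comes out as a barrier of 26.9 kcal/mol in free energy (harmonic, 1 M) above the complex of the two partners at ωB97M-V/def2-TZVP//B3LYP-D3(BJ)/def2-SVP in the gas phase. The blind forecast of 26.0 kcal/mol for the barrier in free energy (harmonic, 1 M) above the complex of the two partners at ωB97M-V/def2-TZVP//B3LYP-D3(BJ)/def2-SVP in the gas phase was 0.9 kcal/mol too low, which counts as a hit.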